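The bonds to make and break in `C[S@H+:2][Si-:3](c1cccc(F)c1)c1cccc(F)c1>>C[S:2][SiH:3](c1cccc(F)c1)c1cccc(F)c1` are Si3-H2, which forms, and S2-H2, which breaks. The step drawn here, read from left to right, is a shift of a hydrogen from sulfur to silicon in the Lewis adduct of a silylene with a single thiol molecule, the second half of the insertion into the S-H bond, computed in the gas phase.

What is the molecule on the left? It is a single molecule, neutral overall, with two formal charges on neighbouring atoms: a plus on S2 and a minus on Si3.

What does S2 carry? Three atoms are bonded to it: the carbon of a methyl group, the hydrogen H2 and Si3. The labelled drawing also marks S2 as a stereocentre.

What does Si3 carry? Besides S2, it bears two aryl groups that are identical as drawn. Each is a phenyl ring joined to Si3 through one ring carbon, with a fluorine at the meta position. Si3 bears no hydrogen on the left.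

Which atoms share H2 between them? H2 is bonded to S2 on the left and to Si3 on the right. S2 and Si3 are directly bonded to each other, so the hydrogen shifts between neighbouring atoms.

What is new on the right? The Si3-H2 bond is new, and both formal charges are gone. Si3 now bears four bonds, and S2 bears two, one to the methyl carbon and one to Si3.

One level throughout, B3LYP-D3(BJ)/def2-SVP, geometries and harmonic frequencies included; 298.15 K, an ideal gas at 1 atm; in this class one molecule passes through the saddle point; each barrier is taken from the reactant at its lowest located minimum. A Gibbs free energy of activation adds to the electronic barrier the changes in zero-point energy, thermal enthalpy and, times minus the temperature, entropy. For this step the calculation gives 13.4 kcal/mol in electronic energy and 11.6 kcal/mol in free energy: its correction is -1.8 kcal/mol. Among 141 steps of this class the correction runs from -2.8 kcal/mol to -1.7 kcal/mol in four cases of five, with -2.2 kcal/mol as its median; the step told here lies inside that range. The rule to carry over: electronic barrier less 2.2 kcal/mol gives the barrier in free energy, within 0.6 kcal/mol for at least four in five counted steps. Here: 13.4 kcal/mol less 2.2 kcal/mol leaves 11.2 kcal/mol, against 11.6 kcal/mol computed: 0.4 kcal/mol apart, inside the margin.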